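Student: What is the barrier of this step, when one saddle point can be quoted as several different numbers?

Tutor: Let's go slowly, beginning with the structures as drawn: `CC/[CH:5]=[N+:3](/C)[O-:8].CC[C:2](C)=[CH2:9]>>CC[C@H:5]1[N:3](C)[O:8][C@:2](C)(CC)[CH2:9]1`. C5 carries an ethyl group and one hydrogen, and its neighbour N3 carries a methyl group and O8. On the alkene, C2 carries a methyl and an ethyl group, while C9 is a bare methylene end. The step drawn here, read from left to right, is a 1,3-dipolar cycloaddition of a nitrone to an alkene. C5-C9 forms and O8-C2 forms, closing a five-membered ring. C5-N3 drops to a single bond, and so does C9-C2.

Before any numbers, consider a forecast made from the structures. The forecaster judged that neither partner was electronically activated. The forecaster reasoned that an alkene with only alkyl groups should interact weakly with the nitrone. The forecaster expected a barrier near the upper end of the range for this class. The forecaster expected a clearly exothermic step, with two pi bonds becoming two sigma bonds. It reasoned that the extra alkyl substitution on the alkene would trim that exothermicity a little.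

Now for the barrier itself. Unless something else is named, barriers are counted from the separated molecules and given in electronic energy, in the gas phase, at ωB97M-V/def2-TZVP//B3LYP-D3(BJ)/def2-SVP. Start from the bare electronic energy, where the calculation arrives at a barrier that comes to 15.4 kcal/mol above the separated molecules, in electronic energy at ωB97M-V/def2-TZVP//B3LYP-D3(BJ)/def2-SVP in the gas phase. On the height of this climb, the blind forecast of 17.5 kcal/mol for the barrier in electronic energy above the separated molecules at ωB97M-V/def2-TZVP//B3LYP-D3(BJ)/def2-SVP in the gas phase came out 2.1 kcal/mol too high.

Now we walk through the other kinds of energy, one at a time. With zero-point energy in the count, we have a barrier that comes to 16.6 kcal/mol above the separated molecules, in electronic energy with zero-point energy at ωB97M-V/def2-TZVP//B3LYP-D3(BJ)/def2-SVP in the gas phase. Enthalpy offers a barrier that comes to 16.1 kcal/mol above the separated molecules, in enthalpy at ωB97M-V/def2-TZVP//B3LYP-D3(BJ)/def2-SVP in the gas phase. Free energy brings a barrier that comes to 29.5 kcal/mol above the separated molecules, in free energy (harmonic, 1 atm) at ωB97M-V/def2-TZVP//B3LYP-D3(BJ)/def2-SVP in the gas phase.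

The treatment of low modes after Grimme gives each vibration an entropy between that of a harmonic oscillator and that of a free rotor, closer to the rotor the softer the vibration, while zero-point energy and enthalpy stay harmonic. That treatment yields a barrier that comes to 30.0 kcal/mol above the separated molecules, in free energy (low modes after Grimme, 1 atm) at ωB97M-V/def2-TZVP//B3LYP-D3(BJ)/def2-SVP in the gas phase.

The standard state is the last thing to vary. Switching it gives a barrier that comes to 27.6 kcal/mol above the separated molecules, in free energy (harmonic, 1 M) at ωB97M-V/def2-TZVP//B3LYP-D3(BJ)/def2-SVP in the gas phase. Switching it under the low-mode treatment gives a barrier that comes to 28.1 kcal/mol above the separated molecules, in free energy (low modes after Grimme, 1 M) at ωB97M-V/def2-TZVP//B3LYP-D3(BJ)/def2-SVP in the gas phase.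

Finally, let's see where the step leads. The path has a reaction energy that comes to -27.6 kcal/mol between the minima at the two ends of the path, in electronic energy at ωB97M-V/def2-TZVP//B3LYP-D3(BJ)/def2-SVP in the gas phase. The geometry method gives a reaction energy that comes to -21.5 kcal/mol between the minima at the two ends of the path, in electronic energy at B3LYP-D3(BJ)/def2-SVP in the gas phase. The two sides show a reaction energy that comes to -33.1 kcal/mol between the separate, relaxed molecules of the two sides, in electronic energy at ωB97M-V/def2-TZVP//B3LYP-D3(BJ)/def2-SVP in the gas phase. The blind forecast of -24.0 kcal/mol for the reaction energy in electronic energy between the separate, relaxed molecules of the two sides at ωB97M-V/def2-TZVP//B3LYP-D3(BJ)/def2-SVP in the gas phase came out 9.1 kcal/mol too high.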